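`C/[CH:5]=[CH:1]/[CH2:6][O:4]/[CH:3]=[CH:7]\OC(F)(F)F`

Six atoms carry every change in this step: C5, C1, C6, O4, C3 and C7. In the reactant `C/[CH:5]=[CH:1]/[CH2:6][O:4]/[CH:3]=[CH:7]\OC(F)(F)F` they stand in an open chain. C5 and C1 share a double bond, C1 is joined to the methylene carbon C6, C6 hangs on the ether oxygen O4, O4 is bound to C3, and C3 shares a double bond with C7, the carbon that bears the trifluoromethoxy group. At the transition state the reacting atoms form a ring of six, in a chair shape.

What has to happen in that ring to reach `C[C@H:5]([CH:1]=[CH2:6])[C@@H:7](OC(F)(F)F)[CH:3]=[O:4]`? C7-C5 forms and O4-C6 breaks. C3-O4 rises to a double bond, and this gives the aldehyde. C6-C1 rises to a double bond, and this gives the terminal vinyl group. C7-C3 drops to a single bond, and C1-C5 drops to a single bond. C5 and C7 end as neighbouring stereocentres.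

How high is the saddle point, and what exactly is being quoted when one says so? A convention is needed before any value: barriers are counted from the reactant at its lowest located minimum; unless something else is named they are given in electronic energy, in the gas phase, at ωB97M-V/def2-TZVP//B3LYP-D3(BJ)/def2-SVP.

Under that convention the chair-shaped saddle point has a barrier in electronic energy above the reactant at its lowest located minimum at ωB97M-V/def2-TZVP//B3LYP-D3(BJ)/def2-SVP in the gas phase that comes to 32.0 kcal/mol.

From where else can the climb be counted? The path that leads back from the saddle point ends in a minimum of its own, and from there the calculation finds a barrier in electronic energy above the minimum at the reactant end of the path at ωB97M-V/def2-TZVP//B3LYP-D3(BJ)/def2-SVP in the gas phase that comes to 30.5 kcal/mol.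

What does the motion of the nuclei add? Zero-point energy is the vibrational energy that a molecule keeps even in its lowest vibrational state. With this term included, going from electronic energy to electronic energy with zero-point energy at B3LYP-D3(BJ)/def2-SVP in the gas phase lowers the barrier, counted from the reactant at its lowest located minimum, by 1.6 kcal/mol. The result is a barrier in electronic energy with zero-point energy above the reactant at its lowest located minimum at ωB97M-V/def2-TZVP//B3LYP-D3(BJ)/def2-SVP in the gas phase that comes to 30.4 kcal/mol.

And with the thermal terms? Here going from electronic energy to enthalpy at B3LYP-D3(BJ)/def2-SVP in the gas phase lowers the barrier, counted from the reactant at its lowest located minimum, by 2.1 kcal/mol, and the computed value is a barrier in enthalpy above the reactant at its lowest located minimum at ωB97M-V/def2-TZVP//B3LYP-D3(BJ)/def2-SVP in the gas phase that comes to 29.9 kcal/mol.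

Where does the free energy stand? For this quantity, going from electronic energy to free energy (harmonic, 1 atm) at B3LYP-D3(BJ)/def2-SVP in the gas phase moves the barrier, counted from the reactant at its lowest located minimum, by 0.4 kcal/mol, which counts as about the same. The step then shows a barrier in free energy (harmonic, 1 atm) above the reactant at its lowest located minimum at ωB97M-V/def2-TZVP//B3LYP-D3(BJ)/def2-SVP in the gas phase that comes to 32.4 kcal/mol.

Does the treatment of the low modes matter? Handled in the other way, the same saddle point has a barrier in free energy (low modes after Grimme, 1 atm) above the reactant at its lowest located minimum at ωB97M-V/def2-TZVP//B3LYP-D3(BJ)/def2-SVP in the gas phase that comes to 31.5 kcal/mol.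

Does the standard state matter for a single molecule that rearranges into a single molecule? With the harmonic treatment the answer is a barrier in free energy (harmonic, 1 M) above the reactant at its lowest located minimum at ωB97M-V/def2-TZVP//B3LYP-D3(BJ)/def2-SVP in the gas phase that comes to 32.4 kcal/mol.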